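Which bonds have to be made and broken in the step `Fc1c(F)c(F)c([C@H:9]2[CH:6]=[CH:8][CH2:1][CH:4]=[CH:5]2)c(F)c1F>>Fc1c(F)c(F)c(-[c:9]2[cH:6][cH:8][cH:1][cH:4][cH:5]2)c(F)c1F.[H][H]`, and what stands at the reacting atoms?

The step drawn here, read from left to right, is a loss of dihydrogen from a cyclohexa-1,4-diene to an arene.

The bond to be made is H9-H1, and the bonds to be broken are H9-C9 and C1-H1. The reactant is a six-membered carbon ring with two double bonds and one pentafluorophenyl group as its substituent. Its drawn double bonds are C6-C8 and C4-C5, and its drawn single bonds within the ring include C9-C6, C9-C5, C8-C1 and C1-C4. Both departing hydrogens come from this one ring. Going from C9 to C1 along the ring, two carbons lie between them on either side: C6 and C8 on one, C5 and C4 on the other. C9 has four single bonds: to C6, to C5, to H9 and to the pentafluorophenyl group. C1 is a methylene carbon: it bears H1 and a second, unnamed hydrogen, and its other two bonds go to C8 and C4. The product side holds two molecules. One is a biphenyl with five fluorines, all of them on one ring; the other is dihydrogen, made of H9 and H1. In the new arene ring all six ring bonds are drawn alike, and C9-C6, C9-C5, C8-C1 and C1-C4 gain double-bond character. On that side C9 bears the pentafluorophenyl group and no hydrogen, and C1 bears the unnamed hydrogen alone.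

Electronic energies in the gas phase are used throughout; one set of geometries, optimised at B3LYP-D3(BJ)/def2-SVP, serves both levels; a reaction energy is the difference between the separate, relaxed molecules of the two sides. This step's reaction energy reads -3.8 kcal/mol at B3LYP-D3(BJ)/def2-SVP and -5.8 kcal/mol at B3LYP-D3(BJ)/def2-TZVP; that is a shift of -2.0 kcal/mol. Among the 117 steps counted for this class, the median shift is -1.9 kcal/mol and eight of ten fall between -2.1 kcal/mol and -1.6 kcal/mol; this step, one of those counted, lies inside that span. With a further step of this class in hand, take 1.9 kcal/mol off its reaction energy at B3LYP-D3(BJ)/def2-SVP to estimate the one at B3LYP-D3(BJ)/def2-TZVP; the margin is 0.3 kcal/mol, as far as that span reaches from the median; the margin is on the shift between the two levels alone, not on how accurate either level is. For this step the rule yields -3.8 kcal/mol less 1.9 kcal/mol, that is -5.7 kcal/mol; at B3LYP-D3(BJ)/def2-TZVP the calculation gives -5.8 kcal/mol, 0.1 kcal/mol away, inside the margin.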